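`CC(C)C[CH2:8][C:7](=O)[CH:3]=[N+:2]=[N-:9]`

Student: What is drawn in this step, and which bonds differ between its two sides?

Tutor: Start with the groups at the reacting atoms. C3 carries a hydrogen and a diazo group, with N2 as the inner nitrogen and N9 as the end nitrogen. N2 bears a formal positive charge and N9 a formal negative one. Next to C3 stands C7, a ketone carbon, and on the other side of C7 stands C8, a methylene bearing an isobutyl group. Drawn whole, the step is `CC(C)C[CH2:8][C:7](=O)[CH:3]=[N+:2]=[N-:9]>>CC(C)C[CH2:8][CH:3]=[C:7]=O.[N:2]#[N:9]`. As drawn, from left to right, this step is a Wolff rearrangement. The left side is one molecule, the diazo ketone `CC(C)C[CH2:8][C:7](=O)[CH:3]=[N+:2]=[N-:9]`. The right side is two molecules, the ketene `CC(C)C[CH2:8][CH:3]=[C:7]=O` and dinitrogen `[N:2]#[N:9]`. Three drawn bonds change: one forms and two break. C8-C3 is the new bond, and it attaches the methylene C8 directly to C3. C8-C7 breaks. C3-N2 breaks as well, and N2 and N9 make up the dinitrogen, with N2-N9 drawn as a triple bond on the right and a double bond on the left. C7-C3 rises to a double bond, which makes C3 and C7 the two carbons of the ketene unit. Neither product carries a formal charge. Geometries, harmonic frequencies and energies are all computed at B3LYP-D3(BJ)/def2-SVP in the gas phase; the two reaction energies told here are taken between the separate, relaxed molecules of the two sides, as the product side's energy less the reactant side's; the class is one in which one molecule becomes two. A correction of -2.8 kcal/mol leads from this step's reaction energy of -21.4 kcal/mol in electronic energy to -24.2 kcal/mol with zero-point energy. Zero-point energy is what vibrations hold even at absolute zero; one molecule ends as two, so some vibrations have turned into free motion, and the product side holds less zero-point energy. For the 8,144 computed steps of whatever class in which one molecule becomes two, the largest with 24 non-hydrogen atoms, the median of the corrections is -3.8 kcal/mol and four in five fall between -5.0 kcal/mol and -2.4 kcal/mol; for a step whose class is not counted, that gives: electronic reaction energy less 3.8 kcal/mol, margin 1.4 kcal/mol. Set apart as this class, 110 counted steps show a median correction of -2.9 kcal/mol, with -3.0 kcal/mol to -2.7 kcal/mol for four in five; this step's own correction lies inside that range. The reaction energy with zero-point energy of a further step of this class is estimated by its electronic reaction energy less 2.9 kcal/mol, the margin being 0.2 kcal/mol (how far that range reaches from its median); it is the correction's spread that the margin measures: how accurate the reaction energy is at this level is another matter. This step by the coarser rule: -25.2 kcal/mol, against -24.2 kcal/mol from the calculation, a gap of 1.0 kcal/mol, inside that rule's margin of 1.4 kcal/mol. The class's rule, worked likewise: -21.4 kcal/mol less 2.9 kcal/mol gives -24.3 kcal/mol, 0.1 kcal/mol from the computed -24.2 kcal/mol, inside the class's margin of 0.2 kcal/mol; on this step the class's rule is the closer of the two. On the same geometries the more reliable ωB97M-V/def2-TZVP gives this step an electronic reaction energy of -32.4 kcal/mol.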